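The ethyl member is drawn as `CC[N+:7](=[CH2:3])[O-:4].N#CC[CH:9]=[CH2:6]>>CC[N:7]1[CH2:3][CH2:6][C@H:9](CC#N)[O:4]1`, and the phenyl member as `c1ccc([N+:7](=[CH2:3])[O-:4])cc1.N#CC[CH:9]=[CH2:6]>>N#CC[C@H:9]1[O:4][N:7](c2ccccc2)[CH2:3][CH2:6]1`. The two reactions drawn here belong to one class: read from left to right, each is a 1,3-dipolar cycloaddition of a nitrone to an alkene.

The alkene is the same in both reactions: a terminal double bond between C6, a methylene end, and C9, which carries a cyanomethyl group. The nitrone core is also shared: C3, a methylene carbon, is double-bonded to N7, which bears a formal positive charge, and N7 is single-bonded to O4, which bears a formal negative charge. In both reactions two bonds form, C3-C6 and O4-C9, joining the two ends of the nitrone core to the two alkene carbons. C3-N7 drops to a single bond, and C6-C9 drops to a single bond. The one group that is changed is the substituent on N7: an ethyl group in the ethyl member and a phenyl ring in the phenyl member. N7 acquires no new bond of its own; it stands directly next to C3 and O4, the two nitrone atoms that do, and the varied group stays attached to it in reactant and product alike. Each product is an uncharged isoxazolidine, a saturated five-membered ring of N7, C3, C6, C9 and O4, with the cyanomethyl group on C9 and the ethyl group or the phenyl ring on N7.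

Both members' barriers are counted from the separated molecules; the kind of energy and the medium stay the same throughout: electronic energy, in the gas phase; gaps of 1.0 kcal/mol or less are left uncalled; the energies at both levels rest on the geometries optimised at B3LYP-D3(BJ)/def2-SVP. At M06-2X/def2-TZVP the calculation gives 9.4 kcal/mol for the ethyl member and 5.4 kcal/mol for the phenyl member; between the two lies a gap of 4.0 kcal/mol, the phenyl member being the lower. At ωB97M-V/def2-TZVP the barrier is 8.9 kcal/mol for the ethyl member and 5.0 kcal/mol for the phenyl member, a gap of 3.9 kcal/mol with the phenyl member as the lower. The change from M06-2X/def2-TZVP to ωB97M-V/def2-TZVP moves the ethyl member's barrier by -0.5 kcal/mol and the phenyl member's by -0.4 kcal/mol: the gap (the phenyl member's barrier less the ethyl member's) goes from -4.0 kcal/mol to -3.9 kcal/mol and so moves by 0.1 kcal/mol. Across 268 counted pairs of 330 reactions in this class, 0.7 kcal/mol is the median size of a barrier's move and 0.2 kcal/mol that of a gap's; eight of ten gaps move by 0.5 kcal/mol or less; counted over the 170 pairs whose gap is called at M06-2X/def2-TZVP: the same order at ωB97M-V/def2-TZVP in 159, the other order in none, too close to call in 11; the count holds this pair too. When a further pair of the class is taken up, the estimate of the gap at ωB97M-V/def2-TZVP is the gap at M06-2X/def2-TZVP, to within 0.5 kcal/mol in eight cases of ten; a single barrier is another matter: its median move, 0.7 kcal/mol, is at least twice the gap's, 0.2 kcal/mol; the 0.5 kcal/mol comes from the spread of the gaps' moves and holds nothing of the error of either level. Worked on this pair: a move of 0.1 kcal/mol, within the 0.5 kcal/mol that eight of ten keep; the phenyl member has the lower barrier at M06-2X/def2-TZVP and at ωB97M-V/def2-TZVP alike: the order holds.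

How often such an estimate holds was counted on some computed cases of the class; for further cases it may hold less often.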